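In `O=[C:1]1[CH2:3][C@@H:5](C2CC2)[O:8]1>>O=[C:1]=[O:8].C1CC1[CH:5]=[CH2:3]`, C3-C1 and C5-O8 have to break. As drawn, from left to right, this step is a loss of carbon dioxide from a beta-lactone ([2+2] cycloreversion to an alkene). The starting material is a four-membered lactone ring with a cyclopropyl group on it. In that ring, C1 is the carbonyl carbon, bonded to its exocyclic oxygen, to the ring oxygen O8 and to C3. C3 is a methylene between C1 and C5. C5 closes the ring to O8 and carries one hydrogen and the cyclopropyl group, and it is the one stereocentre drawn in the lactone. The product side has two separate molecules. One is carbon dioxide, built from C1, O8 and the carbonyl oxygen; O8-C1 rises to a double bond. The other is vinylcyclopropane, whose alkene is made of C3 and C5; C3-C5 rises to a double bond. In that alkene C3 is the terminal methylene, and C5 is no stereocentre.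

Both levels are run on one set of geometries, from B3LYP-D3(BJ)/def2-SVP; each reaction energy is taken between the separate, relaxed molecules of the two sides; electronic energies in the gas phase are used throughout. From M06-2X/def2-TZVP to ωB97M-V/def2-TZVP this step's reaction energy goes from -8.6 kcal/mol to -7.4 kcal/mol: a shift of +1.2 kcal/mol. Over 172 counted steps of this class, the shift has its median at +1.9 kcal/mol; +1.2 kcal/mol to +2.3 kcal/mol holds eight of ten; this step, one of those counted, lies at the lower end of that span. With a further step of this class in hand, add 1.9 kcal/mol to its reaction energy at M06-2X/def2-TZVP to estimate the one at ωB97M-V/def2-TZVP; 0.7 kcal/mol is the margin (how far that span reaches from its median); such a margin covers the move from one level to the other and says nothing of the error left at the second. On this step: -8.6 kcal/mol plus 1.9 kcal/mol gives -6.7 kcal/mol, against -7.4 kcal/mol at ωB97M-V/def2-TZVP, a gap of 0.7 kcal/mol, inside the margin.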